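Which bonds have to be made and broken in `COc1ccccc1[C-:2]([CH:7]=[CH2:6])[N+:3]#[C:4]C>>COc1ccccc1[C:2]1=[CH:7][CH2:6][C:4](C)=[N:3]1`? As drawn, from left to right, this step is a 1,5-electrocyclisation of a C-vinyl nitrile ylide. You have one new bond to make, C4-C6, and as drawn you break none. Now read the left side. What is this molecule? It is an open-chain nitrile ylide: C2 carries the formal minus charge, N3 carries the formal plus charge, and C4-N3 is drawn as a triple bond. C7-C6 is the double bond of the vinyl group on C2, with C6 as its methylene end. What sits on the reacting atoms? C2 bears an ortho-methoxyphenyl ring, C4 bears a methyl group, and C6 bears two hydrogens. Which atoms close the ring? They are the two ends of the chain, the nitrile carbon C4 and the methylene carbon C6. Turn to the right side, and what do you find? The product is a neutral molecule with a five-membered ring that holds one nitrogen. And what has become of the drawn multiple bonds? C4-N3 is now a double bond in place of the triple bond. C7-C6 drops to a single bond. C2-C7 rises to a double bond. The formal charges on C2 and N3 are gone from the drawing. Geometries, harmonic frequencies and energies are all computed at B3LYP-D3(BJ)/def2-SVP in the gas phase; the class is one in which one molecule becomes another; for both reaction energies the reactant side's energy is taken off the product side's: a difference between the reactant and the product, each at its lowest located minimum. In electronic energy the reaction energy is -44.6 kcal/mol, with zero-point energy -42.6 kcal/mol: this step's correction comes to +2.0 kcal/mol. Zero-point energy is what vibrations hold even at absolute zero; no molecule is gained or lost here, so the correction reflects stiffer or softer vibrations, not more or fewer of them. Over all 14,077 computed steps in which one molecule becomes another, whatever their class, none larger than 26 non-hydrogen atoms, the corrections centre on a median of 0.0 kcal/mol, with four in five between -0.9 kcal/mol and +1.8 kcal/mol; a step of an unknown class can go by its electronic reaction energy alone, give or take 1.8 kcal/mol. In this class by itself 99 steps are counted: a median correction of +1.9 kcal/mol, with four in five from +1.6 kcal/mol to +2.1 kcal/mol; the step told here stands inside that range. With the class known, add 1.9 kcal/mol to a further step's electronic reaction energy to get the one with zero-point energy, with a margin of 0.3 kcal/mol, as far as that range reaches from the median; a margin here is on the correction alone, not on the reaction energy's own accuracy. Here the rule by the count of molecules leaves -44.6 kcal/mol as it stands, and the calculation gives -42.6 kcal/mol: a gap of 2.0 kcal/mol, outside that rule's margin of 1.8 kcal/mol. The class's rule yields -44.6 kcal/mol plus 1.9 kcal/mol, that is -42.7 kcal/mol, and leaves 0.1 kcal/mol to the computed -42.6 kcal/mol: inside the class's margin of 0.3 kcal/mol; on this step the class's rule is the closer of the two. On the same geometries the more reliable ωB97M-V/def2-TZVP gives this step an electronic reaction energy of -53.3 kcal/mol.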